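Let's begin with what the forecaster could see, and what it could not. It had the structures, the bonds that change and the question; it had no number from the calculation. You get the same view of the step as drawn: `COC/[C:4]([C:7](C(F)(F)F)=[O:6])=[C:1](\C)[O:5][C:2](C)=O>>COC/[C:4](=[C:7](\C(F)(F)F)[O:6][C:2](C)=O)[C:1](C)=[O:5]`. As drawn, from left to right, this step is a 1,5-shift of an acyl group between the two oxygens of an enol ester of a 1,3-dicarbonyl compound.

What can you read off the drawing? In the reactant the acetyl group sits on O5, and O5 sits on C1, which also carries a methyl group. C1 is double-bonded to C4. C4 carries a methoxymethyl group and C7, and C7 is the carbonyl carbon of the trifluoromethyl ketone, with O6 as its oxygen. The acetyl carbon C2 has to leave O5 for O6: O6-C2 forms and O5-C2 breaks. Along the backbone, C7-C4 rises to a double bond, C4-C1 drops to a single bond, C1-O5 rises to a double bond and O6-C7 drops to a single bond.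

What would somebody make of this with no computer at hand? The forecaster pictured C2 with two partial bonds to oxygen at the transition state. It reasoned that the acyl carbon would pass through a tetrahedral-like geometry with no discrete charged intermediate; it judged the barrier from that picture. The forecaster expected both bonds to C2 to be stretched beyond a normal carbon-oxygen single bond, with the breaking O5-C2 somewhat shorter than the forming O6-C2. It reasoned that the trifluoromethyl ketone would be unfavorable, so the product side should be more stable. The forecaster concluded that this bias and the near symmetry would make the transition state central.

Now to the calculation, and to the two ends of the path: it has O5-C2 measuring 1.39 Å at the reactant end of the path and O6-C2 measuring 1.39 Å at the product end of the path. What do you find at the saddle point? The optimised structure has O6-C2 measuring 1.76 Å at the transition state. The forecast of 1.95 Å for O6-C2 was 0.19 Å too long. On the other side of C2, the same structure has O5-C2 measuring 1.76 Å. The forecast of 1.85 Å for O5-C2 was 0.09 Å too long, which counts as a hit. O6-C2 at the transition state, 1.76 Å, and O5-C2, 1.76 Å, are about the same.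

Next, the atoms and the bonds around them. The charges are IAO charges and the bond orders are of Wiberg's kind, in the IAO basis, at B3LYP-D3(BJ)/def2-SVP. For the acyl carbon, the computed values are C2 with a charge of 0.54 e at the reactant end of the path and C2 with a charge of 0.55 e at the transition state. The oxygen it leaves has O5 with a charge of -0.33 e at the reactant end of the path, set beside O5 with a charge of -0.37 e at the transition state. The oxygen it reaches has O6 with a charge of -0.39 e at the reactant end of the path, set beside O6 with a charge of -0.38 e at the transition state.

How far have the bonds come? Around C2 you have a bond order of 0.44 for O6-C2 and a bond order of 0.45 for O5-C2. Along the carbon chain stand a bond order of 1.40 for C7-C4 and a bond order of 1.25 for C4-C1. The two remaining carbon-oxygen bonds show a bond order of 1.46 for C1-O5 and a bond order of 1.40 for O6-C7. In terms of progress, O6-C2 has made 46% of its change in bond order, and O5-C2 has made 54% of its change in bond order. On average the two forming and breaking bonds stand at 50% of their change in bond order. Along the path the bonds change in one stage. The blind forecast that the transition state would be central holds: this is a central transition state.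

And how high is the climb? The level is ωB97X-D/def2-TZVP//B3LYP-D3(BJ)/def2-SVP in the gas phase and the energies are given in electronic energy, unless something else is named; a barrier is counted from the reactant at its lowest located minimum. For the overall step, the calculation has a reaction energy of 0.4 kcal/mol in electronic energy between the separate, relaxed molecules of the two sides at ωB97X-D/def2-TZVP//B3LYP-D3(BJ)/def2-SVP in the gas phase. The climb comes out as a 15.9 kcal/mol barrier in electronic energy above the reactant at its lowest located minimum at ωB97X-D/def2-TZVP//B3LYP-D3(BJ)/def2-SVP in the gas phase. The blind forecast of 24.0 kcal/mol for the barrier in electronic energy above the reactant at its lowest located minimum at ωB97X-D/def2-TZVP//B3LYP-D3(BJ)/def2-SVP in the gas phase was 8.1 kcal/mol too high.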